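`Fc1c(F)c(F)c([C:2]2=[CH:7][CH2:3][CH2:1]2)c(F)c1F`

The case is a cyclobutene with a single substituent. A pentafluorophenyl group sits on C2, one of the two alkene carbons of the four-membered ring, and C7, the other alkene carbon, bears one hydrogen. The two remaining ring carbons are methylene groups: C3 is bonded to C7, and C1 is bonded to C2. C3-C1 is thus the ring bond opposite the double bond, and its two carbons carry hydrogen alone. C2 is bonded directly to C1, so the aryl group stands one atom away from that bond.

The reaction as drawn is `Fc1c(F)c(F)c([C:2]2=[CH:7][CH2:3][CH2:1]2)c(F)c1F>>Fc1c(F)c(F)c([C:2]([CH:7]=[CH2:3])=[CH2:1])c(F)c1F`. Read across the arrow, the ring has opened: the product is a chain of four carbons in the order C1, C2, C7, C3, with methylene ends at C1 and C3 and the aryl group still on C2. One bond breaks, C3-C1, and no new bond forms between atoms that were apart. The rest is a change of bond order among the same four carbons: in the reactant C2 is double-bonded to C7, and in the product C2 is double-bonded to C1 and C7 to C3, so one double bond has become two, joined by the single bond C7-C2. No hydrogen changes its place, and the six carbons and five fluorine atoms of the aryl ring stand alike on both sides. This is the electrocyclic ring opening of a cyclobutene to a diene, and the drawing leaves one question open: how high is the saddle point between the ring and the open chain?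

No structure was relaxed in a solvent: each number there rests on single points at the gas-phase geometries and is set against the gas phase; energies are electronic, at B3LYP-D3(BJ)/def2-SVP, the barrier counted from the minimum at the reactant end of the path; 0.5 kcal/mol or less counts as about the same. For this ring opening the calculation gives a barrier of 36.9 kcal/mol in the gas phase. The aryl group stays on C2 on both sides of the arrow. The conductor-like model lowers the barrier by 0.3 kcal/mol in acetonitrile and lowers it by 0.2 kcal/mol in toluene: both count as about the same as in the gas phase. SMD raises the barrier by 0.6 kcal/mol in acetonitrile and raises it by 0.9 kcal/mol in toluene. C2 is the one ring carbon that carries a group other than hydrogen. The two continuum models part most for toluene: SMD gives a barrier 1.1 kcal/mol higher than the conductor-like model. C7 is the ring carbon bonded to both C2 and C3. The charges are IAO charges. The labelled atoms are the ring carbons as drawn, C2 with the aryl group, C7 with its hydrogen, and the methylene carbons C3 and C1: C3-C1 breaks, C3-C7 rises to a double bond, C2-C1 rises to a double bond, and C7-C2 drops to a single bond. At the transition state the labelled atoms bear about as much charge, signs aside, as at the reactant end of the path. Of every 100 steps computed alike whose labelled atoms bear about as much charge, signs aside, at the transition state, acetonitrile in the conductor-like model lowers the barrier in 51, leaves it about the same in 33 and raises it in 16: this step is one of the 33 with about the same barrier; in SMD acetonitrile raises this step's barrier.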